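Two substituents sit on the carbon-carbon double bond of the ring in `C[C:2]1=[C:7](c2ccncc2)[CH2:3][O:8][S@:1](=O)[CH2:5]1`: a methyl group on C2 and a pyridyl group on C7. Each of these two carbons has a methylene neighbour inside the ring, C5 on C2 and C3 on C7. C3 is bonded to the ring oxygen O8, C5 is bonded to the sulfur S1, and the O8-S1 bond closes a ring of six atoms. S1 also bears a second oxygen outside the ring, and it is a stereocentre as drawn. Neither substituent stands on an atom that loses a bond to the sulfur or to the oxygen.

The reaction as drawn is `C[C:2]1=[C:7](c2ccncc2)[CH2:3][O:8][S@:1](=O)[CH2:5]1>>C[C:2]([C:7](c1ccncc1)=[CH2:3])=[CH2:5].O=[S:1]=[O:8]`. C5-S1 breaks and C3-O8 breaks. In the drawing, C2-C7 drops to a single bond, C5-C2 and C7-C3 rise to double bonds, and O8-S1 gains double-bond character. The fragments are the diene `C=C(C)C(=C)c1ccncc1` and sulfur dioxide `O=S=O`.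

The two rival paths start from this one reactant, break these two bonds and end in these two molecules. They go by two names, the exo path and the endo path, and on each the reacting atoms form a ring of six atoms at the transition state. The fork therefore lies in the shape of the transition state and in no difference of bonds.

The forecaster reasoned that the two shapes would differ in where the oxygen outside the ring would point while the ring flattened. It reasoned that in the endo shape this oxygen would sit over the developing diene and would make an attractive contact with C2 and C7. It thought that the exo shape would give up that contact and would push the sulfur lone pair toward the diene. The forecaster judged that the methyl and pyridyl groups would lie too remote from that oxygen to override this. The forecaster expected that the endo transition state would lie below the exo one. It argued that a weak contact with no bonding change behind it would keep the gap between them small.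

For the energies from here on, the setting, unless another is named: electronic energy, ωB97M-V/def2-TZVP//B3LYP-D3(BJ)/def2-SVP, the gas phase, with a barrier measured from the reactant at its lowest located minimum. On the ordering of the two barriers, the blind forecast that the endo path would have the lower barrier holds: the barrier in electronic energy above the reactant at its lowest located minimum at ωB97M-V/def2-TZVP//B3LYP-D3(BJ)/def2-SVP in the gas phase on the exo path, 26.4 kcal/mol, is higher than that on the endo path, 22.9 kcal/mol. The blind forecast of 1.5 kcal/mol for the gap by which the endo path would lie below the other, both barriers taken in electronic energy above the reactant at its lowest located minimum at ωB97M-V/def2-TZVP//B3LYP-D3(BJ)/def2-SVP in the gas phase, came out 2.0 kcal/mol too small, which counts as a hit.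

For the pair of barriers from their common zero, the barrier in electronic energy above the reactant at its lowest located minimum at ωB97M-V/def2-TZVP//B3LYP-D3(BJ)/def2-SVP in the gas phase of the exo path lies 3.5 kcal/mol above that of the endo path. On that gap, the endo path is favoured over the exo path, of the paths computed.

What, then, can be said of the two saddle points themselves? The natural place to look is the pair of breaking bonds, and the measure of their progress is the bond order: the bond orders are of Wiberg's kind, in the IAO basis, at B3LYP-D3(BJ)/def2-SVP. As for the position along the path, the transition state is central in both paths. The two paths are about the same in the mean share of their change in bond order that the two breaking bonds have made, the share of its change in bond order that C5-S1 has made, the share of its change in bond order that C3-O8 has made and the synchronicity, all at the transition state.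

Now the far end of the two paths, where the same diene and the same sulfur dioxide stand apart. The reaction energy in electronic energy between the separate, relaxed molecules of the two sides at ωB97M-V/def2-TZVP//B3LYP-D3(BJ)/def2-SVP in the gas phase on the endo path, 9.9 kcal/mol, and that on the exo path, 9.9 kcal/mol, are about the same.

For the level that supplied the geometries, the barrier in electronic energy above the reactant at its lowest located minimum at B3LYP-D3(BJ)/def2-SVP in the gas phase on the endo path, 18.0 kcal/mol, is lower than that on the exo path, 21.0 kcal/mol.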